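The forecaster saw the drawn structures, the bonds that change, the level and the medium. It saw no number from the calculation. The step as drawn is `COC(=O)[N:1]=[N+:9]=[N-:2].c1ccc(C[C:7]#[CH:6])nc1>>COC(=O)[n:1]1[n:9][n:2][c:7](Cc2ccccn2)[cH:6]1`. As drawn, from left to right, this step is a 1,3-dipolar cycloaddition of an azide to an alkyne. Partner A is `COC(=O)[N:1]=[N+:9]=[N-:2]`, which bears N1, N2 and N9, and partner B is `[CH:6]#[C:7]Cc1ccccn1`, which bears C6 and C7.

Reading the drawing, the azide is an open chain of three nitrogens, N1, N9 and N2, and N1 carries the ester group. At the other partner, C6 is the end of the triple bond and carries a hydrogen, while C7 carries the methylene group that links it to the pyridine ring. The pyridine ring takes no part in the bond changes as drawn. Two bonds form, N1-C6 and N2-C7, and no bond breaks in the drawing. The product holds a five-membered ring of three nitrogens and two carbons. Walking round that ring, the atoms come in the order N1, N9, N2, C7, C6. The nitrogen with the ester group therefore sits next to the carbon with the hydrogen, and the carbon with the methylene group sits next to N2.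

The forecaster reasoned that the ester group would pull electron density out of the azide and lower its empty orbital. The forecaster judged the pyridylmethyl group on C7 to be a weak donor, so it expected an ordinary alkyne. The main interaction should be the filled orbital of the alkyne feeding the empty orbital of the azide. The forecaster assumed that the filled orbital would have its larger lobe on C6 and, mistakenly, that N1 would be the most electrophilic nitrogen, whereas the electrophilic end of an azide is the terminal nitrogen, here N2. The forecaster expected N1-C6 to be the more developed bond at the transition state, with N2-C7 lagging somewhat behind. The ester group should also bring the barrier down from that of a plain alkyl azide. The forecaster argued that bending the linear azide and the alkyne would still demand a price in energy. The forecaster pictured both new bonds still distant from their final lengths with the fragments already bent, and it concluded that the transition state would be central.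

Now to the computed structures. In the calculation, the path runs in one stage. The saddle point has N1-C6 at 2.18 Å at the transition state. The forecast of 2.17 Å for N1-C6 came out 0.01 Å too short, which counts as a hit. For the other new bond, the optimised structure has N2-C7 at 2.17 Å. The forecast of 2.30 Å for N2-C7 came out 0.13 Å too long, which counts as a hit. Side by side, N1-C6 at the transition state, 2.18 Å, and N2-C7, 2.17 Å, are about the same. For scale, the finished ring carries N1-C6 at 1.37 Å at the product end of the path and N2-C7 at 1.38 Å.

How far have the bonds come at the saddle point? Charges are IAO charges and bond orders are Wiberg bond orders in the IAO basis, at B3LYP-D3(BJ)/def2-SVP. The new bonds carry a bond order of 0.27 for N1-C6 at the transition state and a bond order of 0.30 for N2-C7. N1-C6 has made 23% of its change in bond order, and N2-C7 has made 24% of its change in bond order. N2-C7 and N1-C6 are about equally far along at the transition state. Inside the two partners, the old bonds stand at a bond order of 2.17 for N9-N2 at the transition state and a bond order of 2.52 for C6-C7. The two forming bonds have made 23% of their change in bond order on average. The blind forecast that the transition state would be central does not hold: the saddle point is early.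

Charge is worth a look at both ends of one new bond. The azide end shows -0.30 e on N1 at the reactant end of the path and -0.22 e on N1 at the transition state. The alkyne end shows -0.25 e on C6 at the reactant end of the path and -0.18 e on C6 at the transition state.

That leaves the energies. The setting, unless another is named: electronic energy, ωB97M-V/def2-TZVP//B3LYP-D3(BJ)/def2-SVP, the gas phase, with a barrier measured from the separated molecules. The step as a whole comes to a -67.6 kcal/mol reaction energy at ωB97M-V/def2-TZVP//B3LYP-D3(BJ)/def2-SVP in the gas phase, in electronic energy, between the separate, relaxed molecules of the two sides.

Two solvents come next, each with two continuum models. At B3LYP-D3(BJ)/def2-SVP, in electronic energy, a conductor-like polarizable continuum model of toluene in place of the gas phase raises the barrier, counted from the separated molecules, by 1.1 kcal/mol. At B3LYP-D3(BJ)/def2-SVP, in electronic energy, the SMD (solvation model based on density) continuum model of toluene in place of the gas phase moves the barrier, counted from the separated molecules, by 0.3 kcal/mol: the two values count as about the same. The other solvent gets the same treatment. At B3LYP-D3(BJ)/def2-SVP, in electronic energy, a conductor-like polarizable continuum model of acetonitrile in place of the gas phase raises the barrier, counted from the separated molecules, by 1.8 kcal/mol. At B3LYP-D3(BJ)/def2-SVP, in electronic energy, the SMD (solvation model based on density) continuum model of acetonitrile in place of the gas phase moves the barrier, counted from the separated molecules, by 0.5 kcal/mol: the two values count as about the same.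

Now the height of the climb itself, across five methods. On the geometries optimised at B3LYP-D3(BJ)/def2-SVP, the saddle point's and those of the minima on both sides, the barrier in electronic energy above the separated molecules in the gas phase comes to 14.6 kcal/mol at B3LYP-D3(BJ)/def2-SVP, 21.5 kcal/mol at M06-2X/6-311+G(d,p), 20.9 kcal/mol at ωB97X-D/6-311+G(d,p), 23.2 kcal/mol at ωB97X-D/def2-TZVP and 21.4 kcal/mol at ωB97M-V/def2-TZVP. The blind forecast of 19.0 kcal/mol for the barrier in electronic energy above the separated molecules at ωB97M-V/def2-TZVP//B3LYP-D3(BJ)/def2-SVP in the gas phase came out 2.4 kcal/mol too low.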